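`CC[C@H:1]([CH2:7]C(F)(F)F)[O:3][C:2](SC)=[S:5]>>CC/[CH:1]=[CH:7]/C(F)(F)F.CS[C:2](=[O:3])[SH:5]`

`CC[C@@H:1]([CH2:7]C1OCCO1)[O:3][C:2](SC)=[S:5]>>CC/[CH:1]=[CH:7]/C1OCCO1.CS[C:2](=[O:3])[SH:5]`

As drawn, from left to right, either reaction is a Chugaev elimination.

What stays the same in both reactions is the working end of the molecule. Each starting material is a xanthate of a secondary alcohol: C1 carries an ethyl group, its own hydrogen and O3, and O3 is joined to C2, which holds the thione sulfur S5 and a methylthio group. Next to C1 stands C7, which carries the hydrogen H7. The H7-S5 bond forms, and the H7-C7 and C1-O3 bonds break. C7-C1 rises to a double bond, O3-C2 rises to a double bond and C2-S5 drops to a single bond. The reacting atoms form a ring of six atoms: H7, C7, C1, O3, C2 and S5.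

The one group that is changed sits on C7, an atom that gives up a bond in this step. The trifluoromethyl member has a carbon with three fluorines there. The 1,3-dioxolan-2-yl member has a five-membered ring of three carbons and two oxygens, attached through the carbon between the two oxygens. Each reaction gives an alkene, drawn trans, with the changed group on C7. The second product is the same in both: C2 holds O3 as a carbonyl oxygen, the methylthio group, and S5 as a thiol sulfur bearing the former H7.

Every barrier below is an electronic energy in the gas phase; the energies at both levels rest on the geometries optimised at B3LYP-D3(BJ)/def2-SVP; two barriers that lie 1.0 kcal/mol or less apart count as too close to call; both members' barriers are counted from the reactant at its lowest located minimum.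

The trifluoromethyl member comes to a barrier of 37.4 kcal/mol at B3LYP-D3(BJ)/def2-SVP, the 1,3-dioxolan-2-yl member to one of 32.6 kcal/mol, a gap of 4.8 kcal/mol with the 1,3-dioxolan-2-yl member as the lower.

The barriers at ωB97M-V/def2-TZVP are 42.0 kcal/mol for the trifluoromethyl member and 39.2 kcal/mol for the 1,3-dioxolan-2-yl member; the gap is 2.8 kcal/mol, and the lower barrier is the 1,3-dioxolan-2-yl member's.

With the change of level the trifluoromethyl member's barrier moves by +4.6 kcal/mol and the 1,3-dioxolan-2-yl member's by +6.6 kcal/mol: the gap (the 1,3-dioxolan-2-yl member's barrier less the trifluoromethyl member's) goes from -4.8 kcal/mol to -2.8 kcal/mol and so moves by 2.0 kcal/mol.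

Among 118 counted pairs that 132 reactions of the class form, by size, the median move is 5.8 kcal/mol for a barrier and 0.8 kcal/mol for a gap, and eight gaps of ten move by 1.5 kcal/mol or less; the order that is called at B3LYP-D3(BJ)/def2-SVP, in 85 pairs, stands at ωB97M-V/def2-TZVP in 64, is turned round in 1 and is too close to call in 20; this pair is one of those counted.

Where a further pair of the class comes in, the gap at ωB97M-V/def2-TZVP is usually found within 1.5 kcal/mol of the gap at B3LYP-D3(BJ)/def2-SVP; a single barrier is another matter: its median move, 5.8 kcal/mol, is at least twice the gap's, 0.8 kcal/mol; what is counted is what the change of level does to a pair's gap, not the error of either level.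

With 2.0 kcal/mol, the move of this pair's gap lies beyond the allowance of 1.5 kcal/mol; the 1,3-dioxolan-2-yl member has the lower barrier at B3LYP-D3(BJ)/def2-SVP and at ωB97M-V/def2-TZVP alike: the order holds.

How often such an estimate holds was counted on some computed cases of the class; for further cases it may hold less often.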